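I start from the drawing: `N#C[CH2:7][B:3]1OCCO1.Clc1ccc([C:2](=[O:4])[OH:5])cc1>>N#C[CH3:7].Clc1ccc([C:2]([O:4][B:3]2OCCO2)=[O:5])cc1`. C7 carries the cyano group and is bonded to B3. B3 also carries two ring oxygens. H5 sits on O5 of the acid, and C2 bears O4, O5 and the chlorinated ring. Now I name the changes. B3-O4 forms. C7-H5 forms. B3-C7 breaks. H5-O5 breaks. O5-C2 gains double-bond character, and C2-O4 drops to a single bond. The atoms B3, C7, H5, O5, C2 and O4 make a ring of six atoms at the transition state.

The step drawn here, read from left to right, is a protonolysis of a carbon-boron bond by a carboxylic acid through a six-membered ring.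

The forecaster reasoned that this ring would let proton delivery and boron-oxygen bond formation proceed in one movement. It reasoned that the cyano group would delocalize the negative charge developing on C7. The forecaster argued that the para-chloro substituent should trim the barrier slightly. The forecaster judged that proton transfer to carbon would be intrinsically slower than transfer between heteroatoms. For the overall step, the boron-oxygen bond should be markedly stronger than the boron-carbon bond. The new carbon-hydrogen bond was expected to be somewhat weaker than the oxygen-hydrogen bond. The forecaster concluded that the step should be clearly downhill.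

How high is the saddle point? I fix my convention now: what follows is electronic energy at ωB97M-V/def2-TZVP on geometries from B3LYP-D3(BJ)/def2-SVP in the gas phase, with each barrier counted from the separated molecules, wherever nothing else is named. The calculation gives a barrier of 23.7 kcal/mol above the separated molecules, in electronic energy at ωB97M-V/def2-TZVP//B3LYP-D3(BJ)/def2-SVP in the gas phase. On this climb, the blind forecast of 24.0 kcal/mol for the barrier in electronic energy above the separated molecules at ωB97M-V/def2-TZVP//B3LYP-D3(BJ)/def2-SVP in the gas phase was 0.3 kcal/mol too high, which counts as a hit.

That is one number for one saddle point, so I go through the kinds of energy in turn. Zero-point energy is the vibrational energy that a molecule keeps even in its lowest state. Including it leaves me with a barrier of 21.8 kcal/mol above the separated molecules, in electronic energy with zero-point energy at ωB97M-V/def2-TZVP//B3LYP-D3(BJ)/def2-SVP in the gas phase. Enthalpy brings a barrier of 21.3 kcal/mol above the separated molecules, in enthalpy at ωB97M-V/def2-TZVP//B3LYP-D3(BJ)/def2-SVP in the gas phase. Now I move to free energy, and I get a barrier of 35.8 kcal/mol above the separated molecules, in free energy (harmonic, 1 atm) at ωB97M-V/def2-TZVP//B3LYP-D3(BJ)/def2-SVP in the gas phase. Changing how the low modes are treated brings a barrier of 36.3 kcal/mol above the separated molecules, in free energy (low modes after Grimme, 1 atm) at ωB97M-V/def2-TZVP//B3LYP-D3(BJ)/def2-SVP in the gas phase. I keep the harmonic treatment and change the standard state, which gives a barrier of 33.9 kcal/mol above the separated molecules, in free energy (harmonic, 1 M) at ωB97M-V/def2-TZVP//B3LYP-D3(BJ)/def2-SVP in the gas phase. With both changes in place, I arrive at a barrier of 34.5 kcal/mol above the separated molecules, in free energy (low modes after Grimme, 1 M) at ωB97M-V/def2-TZVP//B3LYP-D3(BJ)/def2-SVP in the gas phase.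

Now I hold the geometries still and change the method. On the geometries optimised at B3LYP-D3(BJ)/def2-SVP, the saddle point's and those of the minima on both sides, the barrier in electronic energy above the separated molecules in the gas phase comes to 18.7 kcal/mol at B3LYP-D3(BJ)/def2-SVP, 21.4 kcal/mol at B3LYP-D3(BJ)/6-31G(d), 16.8 kcal/mol at PBE0-D3(BJ)/def2-SVP, 21.9 kcal/mol at ωB97X-D/def2-SVP and 23.7 kcal/mol at ωB97M-V/def2-TZVP. I take each change on its own. I change the basis set, and from B3LYP-D3(BJ)/def2-SVP to B3LYP-D3(BJ)/6-31G(d)//B3LYP-D3(BJ)/def2-SVP the barrier, counted from the separated molecules, rises by 2.7 kcal/mol; both barriers are in electronic energy in the gas phase. I swap the functional, and from B3LYP-D3(BJ)/def2-SVP to PBE0-D3(BJ)/def2-SVP//B3LYP-D3(BJ)/def2-SVP the barrier, counted from the separated molecules, falls by 1.9 kcal/mol; both barriers are in electronic energy in the gas phase. I swap it once more, and from B3LYP-D3(BJ)/def2-SVP to ωB97X-D/def2-SVP//B3LYP-D3(BJ)/def2-SVP the barrier, counted from the separated molecules, rises by 3.2 kcal/mol; both barriers are in electronic energy in the gas phase.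

Where does the step lead? The path ends with a -16.6 kcal/mol reaction energy between the minima at the two ends of the path, in electronic energy at ωB97M-V/def2-TZVP//B3LYP-D3(BJ)/def2-SVP in the gas phase. I also find a -16.8 kcal/mol reaction energy between the minima at the two ends of the path, in electronic energy at B3LYP-D3(BJ)/def2-SVP in the gas phase. The separated species show a -18.5 kcal/mol reaction energy between the separate, relaxed molecules of the two sides, in electronic energy at ωB97M-V/def2-TZVP//B3LYP-D3(BJ)/def2-SVP in the gas phase. The blind forecast of -12.0 kcal/mol for the reaction energy in electronic energy between the separate, relaxed molecules of the two sides at ωB97M-V/def2-TZVP//B3LYP-D3(BJ)/def2-SVP in the gas phase was 6.5 kcal/mol too high.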